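Look at the two reactants with me: `[H]/N=C(C)/C(O)=C(/C)O` and `[H][H]`. The forecaster thought at once of an addition of the hydrogen molecule over the two ends of the conjugated unit. It pictured a ring of six reacting atoms as the shape of the transition state.

What can you read off the drawing yourself? Here is the labelled reaction: `[H]/[N:8]=[C:1](C)/[C:5](O)=[C:9](/C)O.[H][H]>>C/[C:1]([NH2:8])=[C:5](/O)[CH:9](C)O`. In the reactant N8 is doubly bonded to C1, C1 is singly bonded to C5, and C5 is doubly bonded to C9. C5 and C9 each bear a hydroxyl group, and C1 and C9 each bear a methyl group. Three bonds change as drawn: C9-Ha forms, N8-Hb forms, and Ha-Hb breaks. In the product the double bond stands between C1 and C5, and there is one molecule only.

How high would the barrier be? The forecaster reasoned that the strong bond of the hydrogen molecule must be stretched considerably before the new bonds could compensate. It thought that the overlap in such a ring would be poor. It also argued that the nitrogen should take the proton-like hydrogen, while C9 should take the hydridic one. The forecaster judged that this polarisation would bring the barrier down somewhat, but it expected the cost of breaking the hydrogen molecule to keep the barrier high.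

And the geometry? The forecaster expected Ha-Hb to be well stretched but not broken at the transition state. It expected the forming C9-Ha bond to be still long there. Where would the transition state lie between the two sides? The forecaster reasoned that the reaction should give off energy appreciably, yet it thought that the hydrogen molecule would be substantially extended. Weighing the two, the forecaster concluded that the transition state should be central.

Now to the calculation.

The RGD1 data set reports no path followed from this saddle point at a DFT level; it assigned the saddle point to this reaction with a trained classifier. The saddle point and the energies are the set's: electronic energies at B3LYP-D3/TZVP in the gas phase, each side as the set optimised it, each molecule on its own. Ours, at B3LYP-D3(BJ)/def2-SVP on the set's geometries, are the bond orders (Wiberg, IAO basis) and the IAO charges.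

Take the geometry of the ring at the saddle point. The calculation gives 1.68 Å for C9-Ha and 1.25 Å for N8-Hb and 1.16 Å for Ha-Hb at the transition state. How much bonding goes with these distances? The calculation gives a C9-Ha bond order of 0.37, an N8-Hb bond order of 0.55 and an Ha-Hb bond order of 0.36. On the two new bonds: N8-Hb is further along than C9-Ha at the transition state. On the three bonds as a group: on average the three forming and breaking bonds stand at 55% of their change in bond order at the transition state.

What about the charges on the two hydrogens? The calculation gives -0.16 e on Ha and 0.13 e on Hb.

Now the energies. The calculation gives a 52.7 kcal/mol barrier above the separate reactants. For the step as a whole it gives a reaction energy of -26.6 kcal/mol. For the way back it gives a reverse barrier of 79.3 kcal/mol above the product.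

You can now go through the items one by one. On the bond of the hydrogen molecule: the blind forecast of 1.08 Å for Ha-Hb at the transition state is 0.08 Å shorter than the calculated value and counts as a hit. On the new bond to carbon: the forecast of 1.50 Å for C9-Ha is 0.18 Å shorter than the calculated value. On the position of the saddle point: the blind forecast that the transition state would be central holds: the saddle point is central. On the barrier: the blind forecast of 41.0 kcal/mol for the barrier lies 11.7 kcal/mol under the calculated value. A second calculation, at the more reliable ωB97M-V/def2-TZVP//B3LYP-D3(BJ)/def2-SVP and with each molecule at its lowest located minimum, gives this step a forward barrier of 60.9 kcal/mol.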